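The first thought on seeing `C1CC12[CH:3]=[CH:9][CH:4]=[CH:2]2.COC(=O)OC[CH:7]=[O:6]>>COC(=O)OC[C@H:7]1[C@H:3]2C3(CC3)[C@H:2]([CH:4]=[CH:9]2)[O:6]1` goes to the five-membered ring with its two carbon-carbon double bonds and to the aldehyde group of the other molecule. The step drawn here, read from left to right, is a hetero-Diels-Alder reaction of a diene with a heterodienophile. In this step, partner A is `[CH:9]1=[CH:3]C2([CH:2]=[CH:4]1)CC2`, which bears C2, C3, C4 and C9, and partner B is `COC(=O)OC[CH:7]=[O:6]`, which bears O6 and C7. Two bonds form, C3-C7 and C2-O6, each joining an end of the diene unit to an atom of the carbonyl group. In the product, C9-C4 has risen to a double bond, while C3-C9, C4-C2 and C7-O6 have dropped to single bonds.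

The forecaster reasoned that the carbonate group would act through the intervening carbon only as a mild inductive sink, so the aldehyde should behave much like a plain alkyl aldehyde. The forecaster thought the ring diene intrinsically reactive because it was held in the s-cis geometry. The spiro three-membered ring was thought to perturb the diene orbitals slightly and to leave the picture unchanged. The forecaster concluded that the barrier would be raised by the absence of a strong electron-withdrawing group. A concerted path should still be clearly asynchronous. The nucleophilic diene terminus should attack the electrophilic carbonyl carbon first, so C3-C7 should be the more advanced bond. C2-O6 was thought to trail, since the polarization of the carbonyl would delay its formation. The forecaster reasoned that unequal bond progress in a moderately exothermic reaction would place the transition state roughly midway along the path.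

The reacting atoms form a ring of six atoms in an exo transition state. The optimised saddle point has a single imaginary frequency of 522i cm-1, and along the path the bonds change in one stage. How high is the step? What follows is electronic energy at ωB97M-V/def2-TZVP on geometries from B3LYP-D3(BJ)/def2-SVP in the gas phase, with each barrier counted from the separated molecules, wherever nothing else is named. The frontier orbitals of the first molecule come out as the HOMO of partner A at -5.8 eV at B3LYP-D3(BJ)/def2-SVP and the LUMO of partner A at -0.6 eV at B3LYP-D3(BJ)/def2-SVP. Those of the second are the HOMO of partner B at -7.3 eV at B3LYP-D3(BJ)/def2-SVP and the LUMO of partner B at -1.0 eV at B3LYP-D3(BJ)/def2-SVP. Between the two possible pairings, the gap from the HOMO of partner B to the LUMO of partner A at B3LYP-D3(BJ)/def2-SVP, 6.6 eV, is larger than the gap from the HOMO of partner A to the LUMO of partner B at B3LYP-D3(BJ)/def2-SVP, 4.8 eV. Reaching the saddle point has a price for both molecules: the electronic distortion energy of partner A at B3LYP-D3(BJ)/def2-SVP in the gas phase, 24.6 kcal/mol, is larger than that of partner B, 20.7 kcal/mol. Against this price stands an electronic interaction energy of -28.8 kcal/mol between the two distorted partners at the transition state at B3LYP-D3(BJ)/def2-SVP in the gas phase. One figure for the climb is a barrier of 16.6 kcal/mol above the separated molecules, in electronic energy at B3LYP-D3(BJ)/def2-SVP in the gas phase. A second figure for the climb comes out as a barrier of 20.7 kcal/mol above the separated molecules, in electronic energy at ωB97M-V/def2-TZVP//B3LYP-D3(BJ)/def2-SVP in the gas phase. The blind forecast of 24.0 kcal/mol for the barrier in electronic energy above the separated molecules at ωB97M-V/def2-TZVP//B3LYP-D3(BJ)/def2-SVP in the gas phase lies 3.3 kcal/mol over the calculated value. Over the whole step there is a -10.9 kcal/mol reaction energy between the separate, relaxed molecules of the two sides, in electronic energy at ωB97M-V/def2-TZVP//B3LYP-D3(BJ)/def2-SVP in the gas phase.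

Next come the two forming bonds. The computed geometry has C3-C7 at 1.95 Å at the transition state, heading for C3-C7 at 1.57 Å at the product end of the path. The blind forecast of 2.05 Å for C3-C7 at the transition state is 0.10 Å longer than the calculated value and counts as a hit. The oxygen end has C2-O6 at 2.10 Å, heading for C2-O6 at 1.46 Å at the product end of the path. The blind forecast of 2.35 Å for C2-O6 at the transition state is 0.25 Å longer than the calculated value.

How far has each bond come at the saddle point? For this question, bond orders are Wiberg bond orders in the IAO basis and charges are IAO charges, at B3LYP-D3(BJ)/def2-SVP. The forming bonds show C3-C7 with a bond order of 0.54 at the transition state and C2-O6 with a bond order of 0.33. Around the diene unit stand C9-C4 with a bond order of 1.50, C3-C9 with a bond order of 1.28 and C4-C2 with a bond order of 1.38. The carbonyl group shows C7-O6 with a bond order of 1.38. In terms of progress, C3-C7 has made 56% of its change in bond order, and C2-O6 has made 36% of its change in bond order. The motion across the saddle divides as well: C3-C7 makes up 73% of the stretching of the two forming bonds in the imaginary mode, and C2-O6 makes up 27% of the stretching of the two forming bonds in the imaginary mode. The structure carries a synchronicity of 0.78 at the transition state. Over both new bonds, the two forming bonds have made 46% of their change in bond order on average at the transition state. The blind forecast that the transition state would be central holds: the saddle point is central.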